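Which bonds have to be made and broken on the way through `C/[N+:6]([O-:9])=[CH:8]/C1CC1.C[C:5]#[CH:2]>>C[N:6]1[O:9][CH:2]=[C:5](C)[C@@H:8]1C1CC1`, and what does each molecule bring to it?

Two bonds have to be made, C8-C5 and O9-C2, and two multiple bonds give way: C8-N6 drops to a single bond and C5-C2 drops to a double bond. As drawn, from left to right, this step is a 1,3-dipolar cycloaddition of a nitrone to an alkyne. Let us take the left side one molecule at a time. The nitrone centres on N6: that nitrogen bears a methyl group, carries a formal positive charge, and is joined to O9, which carries a formal negative charge. C8, the carbon double-bonded to N6, bears one hydrogen and a cyclopropyl group, a three-membered carbon ring. The alkyne is propyne: C5 bears a methyl group, and C2 is the terminal carbon, with one hydrogen. On the right side stands one neutral molecule, whose five-membered ring runs N6, O9, C2, C5, C8 and back to N6. The formal charges on N6 and O9 are gone. C8 is a stereocentre in the product, drawn with one definite configuration, and its four partners are N6, C5, the cyclopropyl group and its hydrogen.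

One set of geometries, optimised at B3LYP-D3(BJ)/def2-SVP, serves both levels; the energies are electronic, in the gas phase; a reaction energy is the difference between the separate, relaxed molecules of the two sides. From M06-2X/def2-TZVP to ωB97M-V/def2-TZVP this step's reaction energy goes from -44.5 kcal/mol to -47.4 kcal/mol, a shift of -2.9 kcal/mol. Within the class, over 416 counted steps, the shift has a median of -2.8 kcal/mol, eight of ten from -3.7 kcal/mol to -1.9 kcal/mol; this step is among those counted and lies inside that span. For a further step of this class, the reaction energy at ωB97M-V/def2-TZVP is estimated as the one at M06-2X/def2-TZVP less 2.8 kcal/mol, with a margin of 0.9 kcal/mol, as far as that span reaches from the median; what the margin covers is the shift's spread among the counted steps, not the error of either level. For this step the rule yields -44.5 kcal/mol less 2.8 kcal/mol, that is -47.3 kcal/mol; the value computed at ωB97M-V/def2-TZVP is -47.4 kcal/mol; the difference, 0.1 kcal/mol, is inside the margin.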